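The forecaster thought at once of carbon monoxide inserting into a carbon-nitrogen single bond, and it pictured the carbon of carbon monoxide giving and taking electrons in the same act. The two reactants are `[C-:3]#[O+:2]` and `[H]/N=[C:1](/C)[N:5]=[C:6]=[CH2:7]`, and the single product is `[H]/N=[C:1](/C)[C:3](=[O:2])[CH2:7][C:6]#[N:5]`. The drawn structures show what has to change. C3-C1 forms and C7-C3 forms, so that C3 stands between C1 and C7 in the product. C1-N5 breaks. The reacting atoms C1, C3, C7, C6 and N5 make up a ring of five atoms at the transition state. In the product N5 and C6 belong to a cyano group, C7 is a methylene carbon, and C3 carries O2 as a carbonyl group.

The forecaster reasoned that the lone pair on C3 would reach toward C1 while C7 bent toward C3. It reasoned that the electrons of the stretching C1-N5 bond would collect on N5, so that the cumulated unit would turn into the cyano group. For the barrier, the forecaster argued that carbon monoxide should be weak both as a nucleophile and as an electrophile. It thought that C1 would be stabilised by its two nitrogen neighbours and should therefore attract the incoming carbon poorly. A ring in which one atom bridges both ends was expected to add to the cost. The forecaster judged that the methyl group on C1 would matter little, and it assumed that the imine nitrogen would steady positive character on C1 as N5 leaves. For the geometry, the forecaster reasoned that both new bonds should be long contacts with an unreactive partner. It expected that C1-N5 would have to stretch well before the cyano group could pay back, and it concluded that the saddle point should lie near the middle of the change.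

The geometry comes next. The calculation places C3-C1 at 2.18 Å and C7-C3 at 2.27 Å and C1-N5 at 2.13 Å at the transition state. A word on definitions is needed for the electronic picture: charges are IAO charges and bond orders are Wiberg bond orders in the IAO basis, at B3LYP-D3(BJ)/def2-SVP on the data set's geometries. The calculation gives C3-C1 with a bond order of 0.34 at the transition state, C7-C3 with a bond order of 0.30 and C1-N5 with a bond order of 0.29. On how far each bond has changed: C3-C1 stands at 36% of its change in bond order, and C7-C3 stands at 32% of its change in bond order. For the breaking bond, C1-N5 stands at 72% of its change in bond order. As an average, the three forming and breaking bonds have made 47% of their change in bond order on average. The cumulated unit appears in the calculation as C6-N5 with a bond order of 2.47 and C7-C6 with a bond order of 1.39. The charges found by the calculation include a charge of 0.27 e on C1 and a charge of -0.31 e on N5.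

The question of height remains, and it needs a convention: unless something else is named, an energy here is an electronic energy at B3LYP-D3/TZVP in the gas phase, and a barrier is counted from the separate reactants, each as the data set optimised it on its own. Bond orders and charges are ours, at B3LYP-D3(BJ)/def2-SVP on the geometries of the RGD1 data set; the energies are that set's own, at B3LYP-D3/TZVP; the set assigned the saddle point to this reaction with a trained classifier, and it reports no path followed from it at a DFT level. The calculation gives a barrier of 42.8 kcal/mol in electronic energy at B3LYP-D3/TZVP in the gas phase (above the separate reactants, each as the data set optimised it on its own). For the balance of the two sides it gives a reaction energy of -28.0 kcal/mol in electronic energy at B3LYP-D3/TZVP in the gas phase (between the molecules of the two sides, each as the data set optimised it on its own). For the back reaction it gives a reverse barrier of 70.8 kcal/mol in electronic energy at B3LYP-D3/TZVP in the gas phase (above the product as the data set optimised it on its own).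

The verdicts can now be set down item by item. On the barrier: the blind forecast of 37.0 kcal/mol for the barrier in electronic energy at B3LYP-D3/TZVP in the gas phase (above the separate reactants, each as the data set optimised it on its own) was 5.8 kcal/mol too low. On the position of the saddle point: the blind forecast that the transition state would be central holds: the saddle point is central. On the bond from the methylene carbon to the carbonyl carbon: the blind forecast of 2.20 Å for C7-C3 at the transition state was 0.07 Å too short, which counts as a hit. On the bond to the departing nitrogen: the forecast of 1.85 Å for C1-N5 was 0.28 Å too short.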